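Which groups sit at the reacting atoms can be read from the drawing: `CC(=O)[C:5]#[N+:6][N-:3]C.FC[C:7]#[CH:4]>>CC(=O)[c:5]1[n:6][n:3](C)[cH:4][c:7]1CF`. The step drawn here, read from left to right, is a 1,3-dipolar cycloaddition of a nitrile imine to an alkyne. In the nitrile imine `CC(=O)[C:5]#[N+:6][N-:3]C` an acetyl group sits on C5 and a methyl group on N3, while N6, between them, carries no substituent. As drawn, N6 bears a formal positive charge and N3 a formal negative charge. In the alkyne `FC[C:7]#[CH:4]` a fluoromethyl group sits on C7, and C4 is the terminal carbon, bearing one hydrogen. The ends of the three-atom chain C5, N6, N3 meet the two alkyne carbons, and two bonds form: C5-C7 and N3-C4. The triple bond C5-N6 drops to a double bond, and the triple bond C7-C4 drops to a double bond. The new molecule `CC(=O)[c:5]1[n:6][n:3](C)[cH:4][c:7]1CF` is neutral and holds a five-membered ring of C5, N6, N3, C4 and C7, in which C5 bears the acetyl group, C7 the fluoromethyl group, N3 the methyl group and C4 its hydrogen. On geometries from B3LYP-D3(BJ)/def2-SVP throughout: electronic energies in the gas phase, with barriers from the complex of the two partners. At B3LYP-D3(BJ)/def2-SVP this step's barrier is 8.8 kcal/mol, at B3LYP-D3(BJ)/def2-TZVP 9.6 kcal/mol: a move by +0.8 kcal/mol. Of its class 121 steps are computed alike: for them that move has a median of +0.8 kcal/mol, and eight of ten lie between 0.0 kcal/mol and +1.2 kcal/mol: this step lies inside that span. On a next step computed alike the B3LYP-D3(BJ)/def2-SVP barrier and the class's median together estimate the barrier that B3LYP-D3(BJ)/def2-TZVP would give, allowance 0.8 kcal/mol: it held in eight of ten or more of these steps. Before anything is added, this step's two barriers stand 0.8 kcal/mol apart; counting the median in, the sum is 9.6 kcal/mol, the distance 0.0 kcal/mol: within the allowance. This step is one of the 121 steps counted.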